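Take the groups on and next to the reacting atoms in `C/[N+:1]([CH2-:2])=[CH:3]/C.CO[CH:8]=[CH2:5]>>CO[C@@H:8]1[CH2:2][N:1](C)[C@@H:3](C)[CH2:5]1`: you find a methyl group on N1, a methyl group on C3 and a methoxy group on C8. As drawn, from left to right, this step is a 1,3-dipolar cycloaddition of an azomethine ylide to an alkene. What is each molecule? On the left, `[CH2-:2]/[N+:1](C)=[CH:3]\C` is the ylide: N1 carries the positive charge and a double bond to C3, and C2 is a methylene end with the negative charge. Beside it, `[CH2:5]=[CH:8]OC` is a methyl vinyl ether, with C5 as the methylene end of its double bond. On the right stands `CO[C@H:8]1[CH2:5][C@H:3](C)[N:1](C)[CH2:2]1`, one neutral molecule with a saturated ring of five atoms, one of them nitrogen. Which bonds are new? C3-C5 forms, and C2-C8 forms. And which are gone? As drawn, no bond breaks: C3-N1 drops to a single bond, and C5-C8 drops to a single bond. In the product, C3 and C8 each carry a drawn configuration, and C2 and C5 are ring methylene groups. The comparison is of electronic energies in the gas phase; by reaction energy is meant the difference between the separate, relaxed molecules of the two sides; both levels are run on one set of geometries, from B3LYP-D3(BJ)/def2-SVP. The reaction energy of this step is -63.9 kcal/mol at M06-2X/def2-TZVP, -68.1 kcal/mol at ωB97M-V/def2-TZVP: the reaction energy shifts by -4.2 kcal/mol. In this class, with 449 steps counted, the median shift is -4.5 kcal/mol and eight of ten fall between -5.3 kcal/mol and -3.6 kcal/mol; among those counted, this step lies inside that span. Given a further step of the class, its reaction energy at M06-2X/def2-TZVP less 4.5 kcal/mol stands for the one at ωB97M-V/def2-TZVP, allowing 0.9 kcal/mol (how far that span reaches from its median); the margin is on the shift between the two levels alone, not on how accurate either level is. On this step: -63.9 kcal/mol less 4.5 kcal/mol gives -68.4 kcal/mol, where ωB97M-V/def2-TZVP gives -68.1 kcal/mol; the difference, 0.3 kcal/mol, is inside the margin.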